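`CC(C)[N+:4](=[CH2:5])[B-:6](F)(F)[CH2:1]/[CH:8]=[CH:3]/C>>CC(C)[N:4]([CH2:5][C@H:3](C)[CH:8]=[CH2:1])[B:6](F)F`

`C[N+:4](=[CH2:5])[B-:6](F)(F)[CH2:1]/[CH:8]=[CH:3]/C>>C[N:4]([CH2:5][C@@H:3](C)[CH:8]=[CH2:1])[B:6](F)F`

Each of the two reactions drawn here, read from left to right, is a transfer of the allyl group from boron to the imine carbon within the adduct of an allylborane with an imine, over a ring of six, giving an aminoborane.

Both reactions share one skeleton and one set of labels. In each reactant an allyl chain is joined through C1 to B6, which also carries both fluorine atoms and a formal negative charge. B6 is bonded to N4, which bears a formal positive charge and is double-bonded to the methylene carbon C5. The chain runs from C1 through C8 to C3, with a double bond between C8 and C3 and a methyl group on C3. In both reactions C3-C5 forms and C1-B6 breaks. In the same step C3-C8 drops to a single bond, C8-C1 rises to a double bond, and N4-C5 drops to a single bond. The one group that is changed stands on N4: the isopropyl member has an isopropyl group there, the methyl member a methyl group. N4 belongs to the ring of reacting atoms, and its two ring neighbours are C5, which takes the new bond, and B6, which gives one up. Each product is an aminoborane without formal charges: N4 carries its group, the difluoroboron atom B6 and C5, now bonded to C3. C3 bears a methyl group and a vinyl group made up of C8 and C1.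

Each structure is the one optimised at B3LYP-D3(BJ)/def2-SVP, whatever the level of its energy; a barrier means, for both members, the height above the reactant at its lowest located minimum; two barriers that lie 1.0 kcal/mol or less apart count as too close to call; the numbers compared are electronic energies in the gas phase.

For the isopropyl member the barrier at M06-2X/def2-TZVP is 10.0 kcal/mol, for the methyl member it is 7.8 kcal/mol, a gap of 2.2 kcal/mol with the methyl member as the lower.

The isopropyl member comes to a barrier of 10.6 kcal/mol at ωB97M-V/def2-TZVP, the methyl member to one of 8.5 kcal/mol: the two lie 2.1 kcal/mol apart, and the methyl member has the lower barrier.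

The isopropyl member's barrier moves by +0.6 kcal/mol from M06-2X/def2-TZVP to ωB97M-V/def2-TZVP, the methyl member's by +0.7 kcal/mol; the gap, the methyl member's barrier less the isopropyl member's, goes from -2.2 kcal/mol to -2.1 kcal/mol: a move of 0.1 kcal/mol.

For the 101 pairs counted in this class, which 97 reactions make up, the median size of a barrier's move is 0.9 kcal/mol, that of a gap's move 0.2 kcal/mol; 0.4 kcal/mol or less is the move of eight gaps in ten; where the gap is called at M06-2X/def2-TZVP, in 78 pairs, the order holds at ωB97M-V/def2-TZVP in 76, turns in none and is too close to call in 2; this pair is one of those counted.

When a further pair of the class is taken up, what the gap is at M06-2X/def2-TZVP serves as the estimate at ωB97M-V/def2-TZVP, and eight of ten stay within 0.4 kcal/mol of that; a barrier by itself moves by 0.9 kcal/mol in the median, at least twice as far as a gap (0.2 kcal/mol); these numbers leave aside how near either level comes to the truth.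

Worked on this pair: a move of 0.1 kcal/mol, within the allowance of 0.4 kcal/mol; the order of the two holds, with the methyl member the lower at M06-2X/def2-TZVP as at ωB97M-V/def2-TZVP.

How often such an estimate holds was counted on some computed cases of the class; for further cases it may hold less often.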